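The ring of `COC(=O)[c:7]1[n:5][n:3][cH:8][n:1][n:10]1` has six atoms, with C7 and C8 opposite each other and two nitrogen atoms on each side between them. C7 carries the ester group and has N5 and N10 as ring neighbours. C8 carries a hydrogen and has N3 and N1 as ring neighbours. The triple bond of `[CH:4]#[C:9]C(C)=O` joins C9, which carries the ketone group, to C4, which carries a hydrogen. The step as drawn is `COC(=O)[c:7]1[n:5][n:3][cH:8][n:1][n:10]1.CC(=O)[C:9]#[CH:4]>>COC(=O)[C@:7]12[N:5]=[N:3][C@H:8]([N:1]=[N:10]1)[C:9](C(C)=O)=[CH:4]2`.

The step drawn here, read from left to right, is a Diels-Alder reaction of an azine with an alkyne.

Two bonds form, C7-C4 and C8-C9. The product is bicyclic: C7 and C8 are linked by three bridges of two atoms each, N5-N3, N10-N1 and C4-C9, and each bridge is drawn with a double bond.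

From the structures one would expect the ester to make the ring electron-poor. The ketone should make the alkyne electron-poor as well, and the forecaster reasoned that this pairing would be mismatched. The barrier should therefore be higher than for an electron-rich alkyne. The forecaster mistook C4, which the conjugated ketone in fact makes the electrophilic end, for the more nucleophilic end, reasoning that the ketone would withdraw density from C9. It concluded that C7-C4 should change before C8-C9. Both bonds should still form in the same motion, so the path should run in a single stage without an intermediate. The forecaster reasoned that a clearly exothermic step would be balanced by the stabilization lost from the ring. The transition state should therefore sit midway, central and neither early nor late.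

Now to the path, taken from the reactant end. The level is B3LYP-D3(BJ)/def2-SVP in the gas phase, the energies are given in electronic energy and a barrier is counted from the complex of the two partners, unless something else is named. The charges are IAO charges and the bond orders are of Wiberg's kind, in the IAO basis. The atoms to watch are C7, C4, C8 and C9. 3% of the way along the stretch of the path in which the bonds change, the electronic energy at B3LYP-D3(BJ)/def2-SVP in the gas phase lies 10.9 kcal/mol above the complex of the two partners; C7-C4 measures 2.54 Å (bond order 0.07), C8-C9 measures 2.65 Å (0.05).

Where on this stretch does the transition state lie? The transition state is reached at 42% of the stretch of the path in which the bonds change. The blind forecast that the transition state would be central does not hold: the two forming bonds have made 30% of their change in bond order at the transition state, on average: by that measure (under 40% early, over 60% late) it is early; where it lies on the way, in per cent of the stretch, is another measure. For the shape of the path, the blind forecast that the path would run in one stage holds: the path runs in one stage.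

How high is the transition state? The calculation puts the climb at a barrier of 21.3 kcal/mol in electronic energy above the complex of the two partners at ωB97M-V/def2-TZVP//B3LYP-D3(BJ)/def2-SVP in the gas phase. Beside it stands a barrier of 20.1 kcal/mol in electronic energy above the complex of the two partners at B3LYP-D3(BJ)/def2-SVP in the gas phase. The blind forecast of 21.0 kcal/mol for the barrier in electronic energy above the complex of the two partners at B3LYP-D3(BJ)/def2-SVP in the gas phase lies 0.9 kcal/mol over the calculated value and counts as a hit.

Do C7-C4 and C8-C9 change together or one after the other? C7-C4 reaches half of its change at 55% of the stretch of the path in which the bonds change, and C8-C9 reaches half of its change at 57% of that stretch. The blind forecast that C7-C4 would change before C8-C9 along the path stays open: the calculation does not settle it.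

Turning back to C7-C4 and C8-C9, 98% of the way along the stretch of the path in which the bonds change, the electronic energy at B3LYP-D3(BJ)/def2-SVP in the gas phase lies 24.0 kcal/mol below the complex of the two partners; C7-C4 measures 1.55 Å (bond order 0.98), C8-C9 measures 1.54 Å (0.97). The point at 98% of that stretch is not the path's end: its energy stands 16.7 kcal/mol above the minimum at the product end of the path. The calculation gives a reaction energy of -40.7 kcal/mol in electronic energy between the minima at the two ends of the path at B3LYP-D3(BJ)/def2-SVP in the gas phase.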